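Which groups sit on or next to the reacting atoms in `C[S@+:5]([CH2-:8])[CH2:6][CH2:3]C#N>>C[S:5][CH3:8].N#C[CH:3]=[CH2:6]`? The single molecule on the left, `[CH2-:8][S@@+:5](C)[CH2:6][CH2:3]C#N`, has a sulfonium centre at S5 with a positive formal charge, and its neighbour C8, a methylene carbon, bears a negative formal charge. A two-carbon chain runs from S5 through C6 to C3, and C3 carries the cyano group and the hydrogen H3.

As drawn, from left to right, this step is an alpha',beta elimination of a free sulfonium ylide over five centres, the ylide carbon taking the beta hydrogen, giving an alkene and a sulfide.

What stands on the right? There are two separate molecules: dimethyl sulfide, `C[S:5][CH3:8]`, which holds S5 and C8, and acrylonitrile, `[CH2:6]=[CH:3]C#N`, which holds C3 and C6.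

Which bonds are new, and which are gone? H3-C8 forms, and C8 is now a methyl carbon. H3-C3 breaks. C6-S5 breaks, and this bond is the link between the two product molecules. C3-C6 rises to a double bond, with the cyano group on C3.

What becomes of the formal charges? Both are gone on the right: S5 is a neutral sulfur, and C8 a neutral carbon.

Both reaction energies are taken between the separate, relaxed molecules of the two sides, the reactant side's energy being taken off the product side's; the class is one in which one molecule becomes two; geometries, harmonic frequencies and energies are all computed at B3LYP-D3(BJ)/def2-SVP in the gas phase.

The correction of this step is -1.4 kcal/mol: its reaction energy is -31.1 kcal/mol in electronic energy and -32.5 kcal/mol with zero-point energy.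

Splitting one molecule into two turns some vibrations into free motion; each vibration holds zero-point energy even at absolute zero, and the product side carries less of that energy.

Across all classes, over 8,144 computed steps in which one molecule becomes two (none larger than 24 non-hydrogen atoms), around a median of -3.8 kcal/mol, four in five of the corrections lie from -5.0 kcal/mol to -2.4 kcal/mol; without a class to go by, the estimate is the electronic reaction energy less 3.8 kcal/mol, give or take 1.4 kcal/mol.

-1.2 kcal/mol is the median correction of 50 counted steps of this one class; four in five of them lie from -1.7 kcal/mol to -1.0 kcal/mol; this step's own correction lies inside that range.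

For a further step of the class: take 1.2 kcal/mol off its electronic reaction energy to obtain the one with zero-point energy; margin 0.5 kcal/mol (how far that range reaches from its median); what the margin covers is the correction's spread, not the error of a reaction energy.

For this step the coarser estimate is -34.9 kcal/mol, the computed value -32.5 kcal/mol: 2.4 kcal/mol away, outside the coarser rule's margin of 1.4 kcal/mol.

By the class's median, -31.1 kcal/mol less 1.2 kcal/mol, the estimate for this step is -32.3 kcal/mol: a gap of 0.2 kcal/mol to the computed -32.5 kcal/mol, inside the class's margin of 0.5 kcal/mol; the nearer estimate is the class's.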